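In `C/[N+:2]([O-:4])=[CH:7]/C1CC1`, N2 carries a methyl group and the oxygen O4, and a double bond joins it to C7, which bears a hydrogen and a cyclopropyl group. In `CS(=O)(=O)[C:8]#[N:5]`, C8 carries a methylsulfonyl group and is triple-bonded to the terminal nitrogen N5. The right side of the step is one molecule, `CS(=O)(=O)[C:8]1=[N:5][C@H:7](C2CC2)[N:2](C)[O:4]1`. The step drawn here, read from left to right, is a 1,3-dipolar cycloaddition of a nitrone to a nitrile. The nitrone is drawn with a formal plus charge on N2 and a formal minus charge on O4, whereas the nitrile and the product are drawn with no formal charges. Two bonds form: C7-N5 and O4-C8. No bond is drawn as breaking. The new bonds close a ring of five atoms, running O4, N2, C7, N5, C8 and back to O4. Within that ring, C7-N2 drops to a single bond, and N5-C8, triple on the left, is double on the right. In the product, C8 has O4, N5 and the sulfur of the methylsulfonyl group as its neighbours. C7 has four different neighbours, namely N2, N5, a hydrogen and the cyclopropyl group, and it is drawn as a stereocentre of one configuration. A reaction energy is the difference between the separate, relaxed molecules of the two sides; one set of geometries, optimised at B3LYP-D3(BJ)/def2-SVP, serves both levels; electronic energies in the gas phase are used throughout. At B3LYP-D3(BJ)/def2-SVP this step's reaction energy is -34.6 kcal/mol; at B3LYP-D3(BJ)/def2-TZVP it is -26.0 kcal/mol: a shift of +8.6 kcal/mol. For this class (67 counted steps), the shift has its median at +7.3 kcal/mol; +6.0 kcal/mol to +8.2 kcal/mol holds eight of ten; among those counted, this step lies over that span. For a further step of this class, its reaction energy at B3LYP-D3(BJ)/def2-SVP plus 7.3 kcal/mol stands for the one at B3LYP-D3(BJ)/def2-TZVP, give or take 1.3 kcal/mol, that span's farthest reach from its median; such a margin covers the move from one level to the other and says nothing of the error left at the second. For this step the rule yields -34.6 kcal/mol plus 7.3 kcal/mol, that is -27.3 kcal/mol, where B3LYP-D3(BJ)/def2-TZVP gives -26.0 kcal/mol; the difference, 1.3 kcal/mol, is inside the margin; since the margin is the span's longer side, a step beyond the end nearer the median can still lie inside it.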